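`C1CC1[N+:9](=[CH2:4])[O-:8].N#CC[N:7]=[CH2:2]`

Which bonds change when these two molecules combine, and how high is the barrier of the step? The ring of atoms in which the bonds change holds the five reacting atoms C4, C2, N7, O8 and N9 at the saddle point of `C1CC1[N+:9](=[CH2:4])[O-:8].N#CC[N:7]=[CH2:2]>>N#CC[N:7]1[O:8][N:9](C2CC2)[CH2:4][CH2:2]1`. The step drawn here, read from left to right, is a 1,3-dipolar cycloaddition of a nitrone to an imine. This way round is one of two ways in which these two partners could add; calculation alone does not settle which way such partners take in an experiment. The nitrone carries a cyclopropyl group on N9, which bears the formal positive charge and a double bond to the methylene carbon C4, while O8 bears the formal negative charge. The imine has a double bond between its methylene carbon C2 and N7, and N7 bears a cyanomethyl group. Two bonds form: C4-C2 joins the two methylene carbons, and O8-N7 joins the oxygen of the nitrone to the nitrogen of the imine. C4-N9 drops to a single bond, and C2-N7 drops to a single bond. The saddle point is endo, with the cyanomethyl group on N7 pointing to the side of N9. The product is a saturated five-membered ring closed by the two new bonds, with O8 between N7 and N9 and no formal charges. The class here is one where two molecules meet at the saddle point; the barriers stand above the separated molecules, and B3LYP-D3(BJ)/def2-SVP, gas phase, supplied energies, geometries and harmonic frequencies. Vibrations keep half a quantum each even at absolute zero: the zero-point energy; its change on the way to the saddle point goes into the barrier. On this step a correction of +1.7 kcal/mol links the electronic barrier, 16.0 kcal/mol, to the barrier with zero-point energy, 17.7 kcal/mol. In the 65 steps counted for this class the median correction is +2.0 kcal/mol, four in five from +1.6 kcal/mol to +2.2 kcal/mol; this step's correction lies inside that range. To estimate a further step of this class, add 2.0 kcal/mol to its electronic barrier and expect to be within 0.4 kcal/mol, as for at least four in five counted steps. Here: 18.0 kcal/mol by the sum, 17.7 kcal/mol by the calculation: 0.3 kcal/mol apart, inside the margin.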